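How close does the trifluoromethyl radical stand to the substrate at the transition state of this step, and what is the barrier? The step as drawn is `c1cc(C(=O)Nc2ccccc2N)ccc1CN1[C@@H](C[C:6](c2ccccc2)=[CH2:4])c2ccccc2C(C1)=C.[C:1](F)(F)F>>C=C1CN([C@H](c2c1cccc2)C[C:6]([CH2:4][C:1](F)(F)F)c1ccccc1)Cc1ccc(cc1)C(=O)Nc1c(N)cccc1`. In kind, the step is an attack of a carbon radical on the methylene carbon of a vinyl arene. One bond forms, C4-C1, between the methylene carbon C4 and the radical carbon C1, which bears three fluorines. No bond breaks. C4-C6 is the double bond of the vinyl arene, and in the product it drops to a single bond. C6 carries a phenyl ring and is the radical centre of the product. The substrate holds a second carbon-carbon double bond, a methylene group on its six-membered nitrogen ring, and this group appears unchanged in the product. The ring nitrogen carries a benzyl group bearing an amide, which also lies outside the bonds that change.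

What are the lengths of the two bonds at the saddle point? The computed structure has C4-C1 of length 2.50 Å at the transition state, beside C4-C6 of length 1.34 Å at the transition state. For comparison, the double bond shows C4-C6 at 1.33 Å at the start of the path. The new bond and the former double bond appear as C4-C1 at 1.51 Å at the end of the path and C4-C6 at 1.50 Å at the path's end.

How high is the climb, and where does the step land? For the energies, barriers count from the complex of both partners, as gas-phase electronic energy. The neural network potential OrbMol v2 supplied both geometries and energies. The computation finds a barrier of 1.4 kcal/mol. The addition comes out with a reaction energy of -44.5 kcal/mol from the first minimum to the last. One conformer and arrangement of the partners was followed, and a lower one is not ruled out. The potential approximates ωB97M-V/def2-TZVPD.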